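Notes to self, one step, as drawn: `[H]/N=[CH:1]/[C:6](=O)O.N/[N:9]=[CH:5]/[NH2:2]>>[H]/[N:2]=[CH:5]/[N:9](N)[C:6](=O)O.N=[CH2:1]`.

The forecaster thought of a concerted six-centre group transfer on seeing these structures. It pictured H2 passing from N2 to C1 and N9 attacking C6 with C6-C1 breaking in the same move. The forecaster reasoned that cleaving a carbon-carbon single bond inside such an array would be intrinsically expensive. It argued that the carboxyl group on C6 would invite N9 and that the imine nitrogen on C1 would help C1 take up H2. The forecaster judged that these groups would help a little but not decisively. It thought of N9 as a moderate donor and of C1 as a weakly basic carbon for the hydrogen to land on. The forecaster inferred its barrier from those points. For the geometry, the forecaster reasoned that the new C6-N9 bond should be substantially made already to pay for the carbon-carbon cleavage. It expected N2-H2 to be stretched with H2 on its way to C1. The forecaster concluded that the transition state would be central between the reactants and the products.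

Before any numbers, I want the drawing straight. Partner A is `[NH2:2]/[CH:5]=[N:9]/N`, which bears N2, H2, C5 and N9, and partner B is `[H]/N=[CH:1]/[C:6](=O)O`, which bears C1 and C6. In partner A, N9 is doubly bonded to C5 and carries an amino group, and N2 carries H2. In partner B, C1 is bonded to the imine nitrogen and to C6, and C6 bears the carbonyl oxygen and the hydroxyl group. Two bonds form, C1-H2 and C6-N9, and two break, N2-H2 and C6-C1. In the drawn product C5-N9 drops to a single bond and N2-C5 rises to a double bond. C1 keeps its double bond to the imine nitrogen, and the carboxyl group ends up on N9.

Now the calculation. For the rest of these notes, energies are given in electronic energy at ωB97M-V/def2-TZVP//B3LYP-D3(BJ)/def2-SVP in the gas phase, unless something else is named, and a barrier is counted from the complex of the two partners. Likewise, by bond order is meant the Wiberg bond order in the IAO basis, by charge the IAO charge, at B3LYP-D3(BJ)/def2-SVP.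

Start with the frontier orbitals, the easiest thing to look up for each partner. The calculation places the HOMO of partner A at -5.2 eV at B3LYP-D3(BJ)/def2-SVP and the LUMO of partner B at -2.3 eV at B3LYP-D3(BJ)/def2-SVP. The reverse pairing uses the HOMO of partner B at -7.7 eV at B3LYP-D3(BJ)/def2-SVP and the LUMO of partner A at 1.0 eV at B3LYP-D3(BJ)/def2-SVP. The gap from the HOMO of partner A to the LUMO of partner B at B3LYP-D3(BJ)/def2-SVP, 2.9 eV, is smaller than the gap from the HOMO of partner B to the LUMO of partner A at B3LYP-D3(BJ)/def2-SVP, 8.7 eV.

Next, the charge between the two molecules at the saddle point. Partner A has given up 0.54 e of charge at the transition state, and partner B has taken up 0.54 e of charge at the transition state. An atom of partner A goes from -0.24 e on N9 at the reactant end of the path to -0.04 e on N9 at the transition state. An atom of partner B goes from 0.03 e on C1 at the reactant end of the path to -0.25 e on C1 at the transition state.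

Then the cost of getting there, split by molecule. The electronic distortion energy of partner B at B3LYP-D3(BJ)/def2-SVP in the gas phase, 93.7 kcal/mol, is larger than that of partner A, 9.6 kcal/mol. The 9.6 kcal/mol of electronic energy to distort partner A, the 93.7 kcal/mol of electronic energy to distort partner B and the electronic interaction energy of -64.6 kcal/mol between them add up to the barrier of 38.7 kcal/mol in electronic energy above the separated molecules at B3LYP-D3(BJ)/def2-SVP in the gas phase. The number to remember for this step is a 53.9 kcal/mol barrier in electronic energy above the complex of the two partners at ωB97M-V/def2-TZVP//B3LYP-D3(BJ)/def2-SVP in the gas phase. The blind forecast of 44.0 kcal/mol for the barrier in electronic energy above the complex of the two partners at ωB97M-V/def2-TZVP//B3LYP-D3(BJ)/def2-SVP in the gas phase was 9.9 kcal/mol too low. Between the two ends, the calculation has a reaction energy of -1.0 kcal/mol in electronic energy between the minima at the two ends of the path at ωB97M-V/def2-TZVP//B3LYP-D3(BJ)/def2-SVP in the gas phase. As for the route between them, the path runs in two stages through a single transition state, with no minimum between them.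

Now the saddle point itself, bond by bond, starting with the new bond to N9. The optimised structure has C6-N9 measuring 1.51 Å at the transition state, against C6-N9 measuring 1.41 Å at the product end of the path. The blind forecast of 1.85 Å for C6-N9 at the transition state was 0.34 Å too long.

Then the bond that gives up H2: the path takes it from N2-H2 measuring 1.02 Å at the reactant end of the path to N2-H2 measuring 1.07 Å at the transition state. The forecast of 1.30 Å for N2-H2 was 0.23 Å too long.

Two corners of the ring remain. The carbon-carbon bond runs from C6-C1 measuring 1.51 Å at the reactant end of the path to C6-C1 measuring 2.20 Å at the transition state. The new bond to the hydrogen stands at C1-H2 measuring 1.79 Å, against C1-H2 measuring 1.10 Å at the product end of the path.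

Bond orders now, for the same ring. The saddle point has C6-N9 with a bond order of 0.82 at the transition state and C1-H2 with a bond order of 0.16. The bond order of C6-C1 at the transition state, 0.31, is smaller than that of N2-H2, 0.72. The two bonds at C5 stand at N2-C5 with a bond order of 1.45 at the transition state and C5-N9 with a bond order of 1.44.

How far has each bond come? On the heavy-atom side, C6-N9 has made 81% of its change in bond order, and C6-C1 has made 67% of its change in bond order. On the hydrogen side, N2-H2 has made 20% of its change in bond order, and C1-H2 has made 17% of its change in bond order. The four forming and breaking bonds have made 46% of their change in bond order on average. The step has a synchronicity of 0.60 at the transition state. As for the overall position of the saddle point, the blind forecast that the transition state would be central holds: the saddle point is central.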